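Student: How close does a forecast made from the structures alone come to the calculation for this step?

Tutor: Start with what the forecaster had in front of it. It saw the two structures and the list of bonds that change. It saw no number of the calculation. You should look at the same thing, so here is the step: `[H]/N=[C:1](\[CH:6]=[O:9])[C:7](N)=O>>N=[C:1]=[CH:6][O:9][C:7](N)=O`.

Read it slowly. C1 carries the imine nitrogen, the aldehyde carbon C6 and the amide carbon C7. O9 is the aldehyde oxygen on C6. In the product, C7 sits on O9, and C1 stands in the middle of a chain of cumulated double bonds. So C7-O9 forms and C7-C1 breaks. C1-C6 rises to a double bond, and C6-O9 drops to a single bond. The reacting atoms C1, C6, O9 and C7 form a ring of four atoms at the transition state.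

Now follow the forecaster's thinking. The forecaster pictured C7 moving from C1 to O9 and staying bonded all the way. It reasoned that a lone pair on O9 would attack C7 while the old bond departed. The forecaster thought that the carbonyl and the lone pairs around C7 would make it a good migrating group. It expected this to keep the barrier beneath what a purely carbon-based shift would need. The forecaster argued that the four-membered geometry should still cost energy. It reasoned that a strong carbon-carbon sigma bond would have to be broken as well. The forecaster guessed a figure for the barrier from that balance.

The forecaster then judged that the step would run uphill, with a conjugated arrangement traded for a cumulated one. It reasoned that an uphill step should place the transition state toward the product side. It therefore expected a late transition state. It expected C7-C1 to be stretched beyond a normal single bond and C7-O9 to be partly formed. The forecaster guessed a length for each of the two.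

Now let us turn to the calculation and take things one at a time. First a word on terms: energies are given in electronic energy at ωB97M-V/def2-TZVP//B3LYP-D3(BJ)/def2-SVP in the gas phase, unless something else is named, and a barrier is counted from the minimum at the reactant end of the path. The path has a single stage, and the saddle point has a single imaginary frequency of 888i cm-1.

So how high is that saddle point? In the calculation, on the geometries optimised at B3LYP-D3(BJ)/def2-SVP, the saddle point's and those of the minima on both sides, the barrier in electronic energy above the minimum at the reactant end of the path in the gas phase comes to 74.5 kcal/mol at B3LYP-D3(BJ)/def2-SVP, 78.8 kcal/mol at M06-2X/def2-TZVP and 77.6 kcal/mol at ωB97M-V/def2-TZVP. The blind forecast of 42.0 kcal/mol for the barrier in electronic energy above the minimum at the reactant end of the path at ωB97M-V/def2-TZVP//B3LYP-D3(BJ)/def2-SVP in the gas phase came out 35.6 kcal/mol too low. For the step as a whole, the calculation has a reaction energy in electronic energy between the minima at the two ends of the path at ωB97M-V/def2-TZVP//B3LYP-D3(BJ)/def2-SVP in the gas phase that comes to 11.4 kcal/mol.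

Next come the two bonds at the heart of the shift, starting with the one being cut. Its path runs from C7-C1 measuring 1.53 Å at the reactant end of the path to C7-C1 measuring 2.14 Å at the transition state. The forecast of 2.05 Å for C7-C1 came out 0.09 Å too short, which counts as a hit.

For the new bond, begin at the far end of the path and walk back: there you meet C7-O9 measuring 1.37 Å at the product end of the path, and then C7-O9 measuring 1.81 Å at the transition state. The forecast of 1.85 Å for C7-O9 came out 0.04 Å too long, which counts as a hit.

Lengths are one view of the saddle point, and bond orders and charges are another. For those, the bond orders are of Wiberg's kind, in the IAO basis and the charges are IAO charges, at B3LYP-D3(BJ)/def2-SVP. The migrating carbon goes from a charge of 0.41 e on C7 at the reactant end of the path to a charge of 0.51 e on C7 at the transition state. The carbon it leaves goes from a charge of 0.09 e on C1 at the reactant end of the path to a charge of -0.03 e on C1 at the transition state. The oxygen it reaches goes from a charge of -0.31 e on O9 at the reactant end of the path to a charge of -0.36 e on O9 at the transition state.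

Now look at all four changing bonds at the saddle point. The pair that forms and breaks shows a C7-O9 bond order of 0.43 and a C7-C1 bond order of 0.30. The pair inside the old aldehyde chain shows a C1-C6 bond order of 1.35 and a C6-O9 bond order of 1.42. Measured against the full change, C7-O9 has covered 43% of the way to its product bond order, and C7-C1 has covered 69% of the way to its product bond order. On average the two forming and breaking bonds stand at 56% of their change in bond order, with a synchronicity of 0.77 at the transition state.

That leaves the position of the saddle point along the path: the blind forecast that the transition state would be late does not hold: the saddle point is central.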